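A: In `CC(=O)[N-:5][N+:1](C)=[CH2:2].C[CH:7]=[CH2:3]>>CC(=O)[N:5]1[N:1](C)[CH2:2][C@@H:7](C)[CH2:3]1`, what happens at the bonds C2-C7, N5-C3, C2-N1 and C7-C3, the ones to be made and broken?

B: As drawn, from left to right, this step is a 1,3-dipolar cycloaddition of an azomethine imine to an alkene. Take the left side. The azomethine imine, `[CH2:2]=[N+:1](C)[N-:5]C(C)=O`, has its methylene end C2 joined by a double bond to N1. N1 carries a methyl group and the formal positive charge, and it is bonded to N5, which carries the formal negative charge and an acetyl group. The alkene, `[CH2:3]=[CH:7]C`, is propene: C3 is its methylene end, C7 carries one hydrogen and a methyl group, and a double bond joins the two. Two bonds form. C2-C7 joins the methylene end of the azomethine imine to the methyl-bearing carbon of propene, and N5-C3 joins the acetyl-bearing nitrogen to the methylene end of propene. C2-N1 drops to a single bond, and C7-C3 drops to a single bond. The product, `CC(=O)[N:5]1[CH2:3][C@H:7](C)[CH2:2][N:1]1C`, is a neutral five-membered ring of N5, N1, C2, C7 and C3, with C7 a stereocentre in the configuration drawn.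

Every structure stays as optimised in the gas phase; a solvent model changes the energy alone; all barriers rest on electronic energies from B3LYP-D3(BJ)/def2-SVP; barriers are heights above the separated molecules. The barrier of this step is 7.8 kcal/mol in the gas phase, 9.6 kcal/mol in a conductor-like polarizable continuum model of acetonitrile; that makes a shift of +1.8 kcal/mol. With 221 steps of this class counted, the barrier shifts by a median of +3.0 kcal/mol, in eight of ten steps by +1.4 kcal/mol to +5.1 kcal/mol; this step is one of the counted; it lies within that span. Turning to a further step of this class, the barrier in the gas phase plus 3.0 kcal/mol serves as the estimate of the one in the conductor-like model of acetonitrile; that estimate has a margin of 2.1 kcal/mol (so far does the span reach from its median); no error of a continuum model is in that margin, only the spread of the shift; more than half of the median shift is margin here (2.1 kcal/mol of 3.0 kcal/mol): the direction carries to a further step, the size much less so. This step's barrier by the rule is 7.8 kcal/mol plus 3.0 kcal/mol, which is 10.8 kcal/mol; the barrier computed in the conductor-like model of acetonitrile is 9.6 kcal/mol, and that leaves 1.2 kcal/mol, inside the margin; the barrier in the gas phase, left as it is, lies 1.8 kcal/mol from the value computed in the conductor-like model of acetonitrile.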